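The question is how high the barrier lies and what the transition state looks like for the step `C[N-:2][N+:7]#[C:8]C(F)(F)F.C1CC1[C:1]#[CH:4]>>C[n:2]1[n:7][c:8](C(F)(F)F)[cH:4][c:1]1C1CC1`.

On seeing the structures, the forecaster reasoned that only pi bonds would be traded for sigma bonds, so the step should release a great deal of energy. The transition state should therefore be early and its forming bonds should be long.

To name the reactants, partner A is `C[N-:2][N+:7]#[C:8]C(F)(F)F`, which bears N2, N7 and C8, and partner B is `[CH:4]#[C:1]C1CC1`, which bears C1 and C4. Two bonds form, C8-C4 and N2-C1, and they close a five-membered ring. In the drawn structures, C8 carries the trifluoromethyl group, N2 carries the methyl group, C1 carries the cyclopropyl ring and C4 carries a hydrogen atom.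

The forecaster reasoned that the trifluoromethyl group would make C8 the electrophilic end of partner A. It reasoned that the cyclopropyl group would enlarge the filled orbital of partner B at C4. The main orbital interaction should then run between C8 and C4, so this contact should be the shorter one at the transition state. The forecaster thought that the nitrogen end would take a lesser part in that interaction, and that N2-C1 would stay the longer contact. For the barrier, the forecaster reasoned that the trifluoromethyl group would lower the empty orbital of partner A and that the cyclopropyl group would raise the filled orbital of partner B. A gap narrowed from both sides should hold the barrier down.

The calculation locates a saddle point with a single imaginary frequency of 316i cm-1. Its carbon-carbon contact comes out as a C8-C4 distance of 2.28 Å at the transition state; the forecast of 2.22 Å for C8-C4 came out 0.06 Å too short, which counts as a hit. The nitrogen end of the same structure has an N2-C1 distance of 2.60 Å. The forecast of 2.45 Å for N2-C1 came out 0.15 Å too short, which counts as a hit. The path then ends with a C8-C4 distance of 1.41 Å at the product end of the path and an N2-C1 distance of 1.37 Å.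

Bond orders are Wiberg bond orders in the IAO basis and charges are IAO charges, at B3LYP-D3(BJ)/def2-SVP. The saddle point has C8-C4 with a bond order of 0.23 at the transition state and N2-C1 with a bond order of 0.13. The other bonds of the ring stand as N7-N2 with a bond order of 1.56, C8-N7 with a bond order of 1.98 and C4-C1 with a bond order of 2.63. Measured along the way to the product, C8-C4 has covered 17% of the way to its product bond order, and N2-C1 has covered 11% of the way to its product bond order. On average the two forming bonds stand at 14% of their change in bond order. The blind forecast that the transition state would be early holds: the transition state is early. Along the path the bonds change in one stage, with a synchronicity of 0.77 at the transition state. Between the two partners, partner A has taken up 0.03 e of charge at the transition state, and partner B has given up 0.03 e of charge at the transition state.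

Now the energetics: what follows is electronic energy at ωB97M-V/def2-TZVP on geometries from B3LYP-D3(BJ)/def2-SVP in the gas phase wherever nothing else is named, with each barrier counted from the separated molecules. Among the frontier orbitals of the two partners, the gap from the HOMO of partner B to the LUMO of partner A at B3LYP-D3(BJ)/def2-SVP, 5.4 eV, is smaller than the gap from the HOMO of partner A to the LUMO of partner B at B3LYP-D3(BJ)/def2-SVP, 7.9 eV. Bending the partners into their saddle-point shapes has a price, and the electronic distortion energy of partner B at B3LYP-D3(BJ)/def2-SVP in the gas phase, 3.7 kcal/mol, is smaller than that of partner A, 10.0 kcal/mol. In the balance at the saddle point, the 10.0 kcal/mol of electronic energy to distort partner A, the 3.7 kcal/mol of electronic energy to distort partner B and the electronic interaction energy of -10.3 kcal/mol between them add up to the barrier of 3.4 kcal/mol in electronic energy above the separated molecules at B3LYP-D3(BJ)/def2-SVP in the gas phase.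

For the whole step the calculation reaches a reaction energy in electronic energy between the separate, relaxed molecules of the two sides at ωB97M-V/def2-TZVP//B3LYP-D3(BJ)/def2-SVP in the gas phase that comes to -118.8 kcal/mol. The answer to the first half of the question is a barrier of 8.2 kcal/mol in electronic energy above the separated molecules at ωB97M-V/def2-TZVP//B3LYP-D3(BJ)/def2-SVP in the gas phase; the blind forecast of 11.0 kcal/mol for the barrier in electronic energy above the separated molecules at ωB97M-V/def2-TZVP//B3LYP-D3(BJ)/def2-SVP in the gas phase came out 2.8 kcal/mol too high.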